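Start with what the drawing alone can vouch for. In `Cl[C:2]#[N+:5][O-:4]` a chlorine sits on C2, C2 is joined to N5, and N5 carries O4. This nitrile oxide has two ends that can bond: the carbon C2 and the oxygen O4. In `O=C(c1ccco1)[CH:7]=[CH2:1]` the double bond runs between C7 and C1. C7 carries one hydrogen and the furoyl ketone, a carbonyl group tied to a furan ring; C1 is a plain methylene end with two hydrogens.

What must be known next is how these ends can pair, and the drawing allows exactly two pairings. On the substituted carbon at carbon path, C2-C7 and O4-C1 form, and the ring closes to `O=C(c1ccco1)[C@H:7]1[CH2:1][O:4][N:5]=[C:2]1Cl`. On the substituted carbon at oxygen path, C2-C1 and O4-C7 form, and the ring closes to `O=C(c1ccco1)[C@H:7]1[CH2:1][C:2](Cl)=[N:5][O:4]1`. Each product is a five-membered ring holding C2, N5, O4 and the two alkene carbons, and in each C7-C1 drops to a single bond and C2-N5 drops to a double bond.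

What would someone expect with only the drawings in hand? The forecaster reasoned that the ketone on C7 would polarize the alkene, but mistook C1 for the richer carbon and C7 for the poorer one; a conjugated ketone in fact leaves the far carbon, C1, the poorer one. From that mistaken premise it reasoned that C2 would bond to the supposedly richer alkene carbon, and it thought that the more nucleophilic O4 would take the supposedly poorer one. The forecaster argued that the pairing of C2 with C1 would also keep the chlorine and the furoyl group apart. The forecaster thought that the rival pairing would suffer on both counts. The forecaster expected that the substituted carbon at oxygen path would have the lower barrier, and it guessed a size for the gap between the two.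

Barriers are counted from the separated molecules; unless something else is named they are given in electronic energy, in the gas phase, at ωB97M-V/def2-TZVP//B3LYP-D3(BJ)/def2-SVP. On the ordering of the two paths, the blind forecast that the substituted carbon at oxygen path would have the lower barrier holds: the barrier in electronic energy above the separated molecules at ωB97M-V/def2-TZVP//B3LYP-D3(BJ)/def2-SVP in the gas phase on the substituted carbon at oxygen path, 5.4 kcal/mol, is lower than that on the substituted carbon at carbon path, 6.7 kcal/mol. The blind forecast of 2.5 kcal/mol for the gap by which the substituted carbon at oxygen path would lie below the other, both barriers taken in electronic energy above the separated molecules at ωB97M-V/def2-TZVP//B3LYP-D3(BJ)/def2-SVP in the gas phase, came out 1.2 kcal/mol too large, which counts as a hit.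

What do the two saddle points look like, then? In both, the ketone carbonyl group is s-cis to the reacting C7-C1 double bond, and in each the reacting atoms form a ring of five. To judge how far a bond has come, one needs a yardstick: bond orders are Wiberg bond orders in the IAO basis, at B3LYP-D3(BJ)/def2-SVP. Take the substituted carbon at carbon path first. Its saddle point shows lengths of 2.33 Å for C2-C7 and 2.27 Å for O4-C1 at the transition state of the substituted carbon at carbon path. Do the two bonds stand at the same point of their change? O4-C1 and C2-C7 are about equally far along at the transition state of the substituted carbon at carbon path. The substituted carbon at oxygen path needs its own check, and its saddle point has lengths of 2.26 Å for C2-C1 and 2.51 Å for O4-C7 at the transition state of the substituted carbon at oxygen path.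

With both geometries in view, the energies can be set side by side once more. The substituted carbon at oxygen path is favoured over the substituted carbon at carbon path, of the paths computed. As for the size of the gap, the barrier in electronic energy above the separated molecules at ωB97M-V/def2-TZVP//B3LYP-D3(BJ)/def2-SVP in the gas phase of the substituted carbon at oxygen path lies 1.3 kcal/mol below that of the substituted carbon at carbon path.

In what do the two transition states differ? Where on the path do they stand? The transition state is early in both paths. How much of the bond-making has happened at that point? The mean share of their change in bond order that the two forming bonds have made at the transition state of the substituted carbon at carbon path, 24%, and that at the transition state of the substituted carbon at oxygen path, 20%, are about the same. What of the synchronicity? The synchronicity at the transition state of the substituted carbon at carbon path, 0.96, is larger than that at the transition state of the substituted carbon at oxygen path, 0.77.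

Does the product side differ as well? The reaction energy in electronic energy between the separate, relaxed molecules of the two sides at ωB97M-V/def2-TZVP//B3LYP-D3(BJ)/def2-SVP in the gas phase on the substituted carbon at carbon path, -57.7 kcal/mol, is higher than that on the substituted carbon at oxygen path, -58.9 kcal/mol.

One check remains: the same two barriers at the level used for the geometries. The barrier in electronic energy above the separated molecules at B3LYP-D3(BJ)/def2-SVP in the gas phase on the substituted carbon at carbon path, 1.8 kcal/mol, is higher than that on the substituted carbon at oxygen path, 0.6 kcal/mol.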